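I take the step as drawn: `Cn1cc(NC(=O)[C:1](Br)=[CH2:5])cc1C(=O)Nc1ccccc1.C[N:8](C)[CH2:7]>>Cn1cc(NC(=O)[C:1](Br)[CH2:5][CH2:7][N:8](C)C)cc1C(=O)Nc1ccccc1`. First, the forecaster reasoned that the dimethylaminomethyl radical would be strongly nucleophilic. It thought the nitrogen lone pair next to C7 would raise the singly occupied orbital. OrbMol v2, a neural network potential, gave the numbers.

I stop there and fix what the drawing shows. Read left to right, it is an addition of a carbon radical to the methylene end of an alkene that bears a carbonyl group. C5 is the methylene end. C1 carries the bromine and the amide carbonyl. C5-C7 forms, and C5-C1 drops to a single bond. In the product the odd electron sits on C1. N8-C7 is drawn single on both sides.

Back to the forecaster. It judged that the amide carbonyl and the bromine would lower the empty pi orbital of the alkene. It expected charge to flow from the aminomethyl fragment to the substrate at the transition state. That match should bring the barrier well below that of a simple alkyl radical meeting an unactivated alkene. The forecaster also reasoned that the step would be clearly exothermic, since a sigma bond replaces a pi bond. The transition state should then be early, with C5-C7 long. It assumed that no entropy penalty would count here. It thought long-range attraction between the substrate and the radical would offset part of the intrinsic barrier. The forecaster expected the saddle point above the separated molecules, with a positive barrier. For C5-C7 it expected the separation of a nucleophilic radical meeting an activated alkene.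

Now I need an energy, and the setting comes first: the measure is electronic energy in the gas phase, the zero the separated molecules, save where noted.

I commit to the height. The calculation gives a barrier of 0.1 kcal/mol, above the complex of the two partners. Only one starting conformer was followed. Counted from the complex of the two partners the barrier is 4.4 kcal/mol higher than counted from the separated molecules. The step comes out with a barrier of -4.3 kcal/mol, above the separated molecules. The blind forecast of 2.0 kcal/mol for the barrier above the separated molecules was 6.3 kcal/mol too high. The separated molecules first bind to the complex; the saddle point lies above that complex and below the separated molecules: hence the minus sign. A fit to DFT on like steps has the separated reactants raised by four tenths of a kcal/mol.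

On to the two sides of the step, which differ by a -28.1 kcal/mol reaction energy, between the separate, relaxed molecules of the two sides.

Now the bonds, one at a time. The alkene bond has C5-C1 at 1.33 Å at the reactant end of the path, C5-C1 at 1.34 Å at the transition state and C5-C1 at 1.48 Å at the product end of the path. The bond between the nitrogen and the radical carbon has N8-C7 at 1.37 Å at the reactant end of the path, N8-C7 at 1.36 Å at the transition state and N8-C7 at 1.44 Å at the product end of the path. One bond remains, the new one. I write down C5-C7 at 1.55 Å and C5-C7 at 2.62 Å at the transition state. The forecast of 2.40 Å for C5-C7 was 0.22 Å too short. The potential's model is ωB97M-V/def2-TZVPD.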